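Notes to self on a pair of six-ring closures. Start with the drawn structures. The methyl member is `C[C:4]([CH:2]=[CH2:1])=[CH2:6].C[C:5]([N+](=O)[O-])=[CH2:9]>>C[C:4]1=[CH:2][CH2:1][C@:5](C)([N+](=O)[O-])[CH2:9][CH2:6]1` and the cyano member is `N#C[C:4]([CH:2]=[CH2:1])=[CH2:6].C[C:5]([N+](=O)[O-])=[CH2:9]>>C[C@@:5]1([N+](=O)[O-])[CH2:1][CH:2]=[C:4](C#N)[CH2:6][CH2:9]1`. The ene partner `[CH2:9]=[C:5](C)[N+](=O)[O-]` appears in both; its C5 carries a methyl group and the nitro group, and C9 is a plain methylene end. The diene is `[CH2:1]=[CH:2][C:4](=[CH2:6])C` in one case and `[CH2:1]=[CH:2][C:4](=[CH2:6])C#N` in the other. The varied group sits on C4, an inner diene carbon. C4 itself takes no new bond, but it is directly joined to C6, the terminus where C6-C9 forms. The other terminus, C1, is where C1-C5 forms; C1 is joined to C2, and C2 is joined to C4. In the product the ring double bond sits between C2 and C4, with the varied group still on C4.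

What would one expect from that alone? The forecaster reasoned that the nitro group depletes the ene partner, so that the diene should be the partner supplying electron density. It thought that a methyl group would push density into the diene mildly and that a cyano group would drain it. The forecaster expected the methyl member to have the lower barrier. It judged that the spread should be clear but limited, since the group would act from an inner carbon and methyl would be only a weak pusher.

Convention before any energy: energies are given in electronic energy at ωB97M-V/def2-TZVP//B3LYP-D3(BJ)/def2-SVP in the gas phase, unless something else is named, and a barrier is counted from the separated molecules. On which member comes out where: the blind forecast that the methyl member would have the lower barrier holds: the barrier in electronic energy above the separated molecules at ωB97M-V/def2-TZVP//B3LYP-D3(BJ)/def2-SVP in the gas phase for the cyano member, 17.8 kcal/mol, is higher than that for the methyl member, 16.6 kcal/mol. The barrier in electronic energy above the separated molecules at ωB97M-V/def2-TZVP//B3LYP-D3(BJ)/def2-SVP in the gas phase of the cyano member lies 1.2 kcal/mol above that of the methyl member. As for the size of that gap, the blind forecast of 4.0 kcal/mol for the gap by which the methyl member would lie below the other, both barriers taken in electronic energy above the separated molecules at ωB97M-V/def2-TZVP//B3LYP-D3(BJ)/def2-SVP in the gas phase, came out 2.8 kcal/mol too large.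

Now the transition states, each a ring of six reacting atoms, endo. A word on terms: by bond order is meant the Wiberg bond order in the IAO basis, at B3LYP-D3(BJ)/def2-SVP. The bond next to the changed group is C6-C9. For one diene, C6-C9 is further along than C1-C5 at the transition state of the methyl member; for the other, C6-C9 is further along than C1-C5 at the transition state of the cyano member. On position along the path, the transition state is early in both members. Setting the two saddle points side by side, the two members are about the same in the mean share of their change in bond order that the two forming bonds have made, the share of its change in bond order that C1-C5 has made, the share of its change in bond order that C6-C9 has made and the synchronicity, all at the transition state. Where the step ends: the reaction energy in electronic energy between the separate, relaxed molecules of the two sides at ωB97M-V/def2-TZVP//B3LYP-D3(BJ)/def2-SVP in the gas phase for the methyl member, -50.3 kcal/mol, and that for the cyano member, -50.7 kcal/mol, are about the same. At the geometry's own level, the barrier in electronic energy above the separated molecules at B3LYP-D3(BJ)/def2-SVP in the gas phase for the methyl member, 8.8 kcal/mol, and that for the cyano member, 9.8 kcal/mol, are about the same.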